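The ring of atoms in which the bonds change has five members at the transition state of `COC(=O)C[N+:8](=[CH2:3])[O-:4].C[C:5]([N+](=O)[O-])=[CH2:2]>>COC(=O)C[N:8]1[CH2:3][CH2:2][C@@:5](C)([N+](=O)[O-])[O:4]1`: C3, N8 and O4 from the nitrone, C2 and C5 from the alkene, and the shape of that transition state is exo.

Start with the left side. In the nitrone, the methylene carbon C3 is double-bonded to N8, and N8 also carries O4 and a side chain. That side chain is a methylene joined to the carbonyl carbon of a methyl ester. As drawn, N8 bears a formal plus and O4 a formal minus. Reading along C3, N8 and O4 gives a three-atom unit with two open ends, C3 and O4. The alkene is a two-atom unit: C2 is a plain methylene end, and C5 carries a methyl group and a nitro group.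

Two ends meet two ends, and the pairing in this step is C3 with C2 and O4 with C5. Now across to the right side. C3-C2 forms and O4-C5 forms, both in the same step. C3-N8 drops to a single bond, and C2-C5 drops to a single bond. N8-O4 is drawn single on both sides. N8 and O4 are neutral as drawn in the product.

What comes out is an isoxazolidine, a five-membered ring running N8, C3, C2, C5, O4 and back to N8. The side chain stays on N8, and none of the bonds of the ester group changes. C5 ends up bonded to O4, C2, the methyl group and the nitro group, and it is drawn as a stereocentre.

How high is the saddle point between these two structures?

Energies are electronic, at B3LYP-D3(BJ)/def2-SVP; the barrier is counted from the complex of the two partners; each number in a solvent rests on single points at the gas-phase geometries and is set against the gas phase; 0.5 kcal/mol or less counts as about the same. The calculation gives a barrier of 8.2 kcal/mol in the gas phase. In acetonitrile the conductor-like model lowers the barrier by 0.8 kcal/mol and SMD lowers it by 1.3 kcal/mol. In toluene the conductor-like model lowers the barrier by 0.3 kcal/mol and SMD lowers it by 0.5 kcal/mol: both count as about the same as in the gas phase. Between the two solvents in the conductor-like model the barrier differs by 0.5 kcal/mol, which counts as about the same. The charges are IAO charges.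

The labelled atoms are C3, N8 and O4 of the nitrone and C2 and C5 of the alkene, where C3-C2 and O4-C5 form, C3-N8 and C2-C5 drop to single bonds, and N8-O4 is drawn single on both sides.

At the transition state the labelled atoms bear 0.20 e less charge, signs aside, than at the reactant end of the path. Of every 100 steps computed alike whose labelled atoms bear over 0.10 e less charge, signs aside, at the transition state, acetonitrile in the conductor-like model lowers the barrier in 31, leaves it about the same in 36 and raises it in 33: this step is one of the 31 with the lower barrier; in SMD acetonitrile lowers this step's barrier.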